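`Cl[C:4]([CH:6]=[CH2:9])=[CH2:2].O=[N+]([O-])/[CH:3]=[CH:1]/C(F)(F)F`

The ring to keep in mind has six atoms, C2, C4, C6, C9, C3 and C1, and it exists at the saddle point of this step: `Cl[C:4]([CH:6]=[CH2:9])=[CH2:2].O=[N+]([O-])/[CH:3]=[CH:1]/C(F)(F)F>>O=[N+]([O-])[C@@H:3]1[CH2:9][CH:6]=[C:4](Cl)[CH2:2][C@H:1]1C(F)(F)F`. As drawn, from left to right, this step is a Diels-Alder reaction.

Reading the structures: `[CH2:9]=[CH:6][C:4](=[CH2:2])Cl` has chlorine on C4, with C2 and C9 as its two methylene ends. `O=[N+]([O-])/[CH:3]=[CH:1]/C(F)(F)F` has the nitro group on C3 and the trifluoromethyl group on C1. Two bonds form. C9-C3 joins one methylene end to the nitro carbon, and C2-C1 joins the other methylene end to the trifluoromethyl carbon. C3-C1 drops to a single bond, and so do C9-C6 and C4-C2. C6-C4 rises to a double bond, with the chlorine still on C4. The drawn product `O=[N+]([O-])[C@@H]1CC=C(Cl)C[C@H]1C(F)(F)F` is a six-membered ring with the nitro group and the trifluoromethyl group on neighbouring ring carbons. The transition state is exo, with the nitro group as the reference group.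

The saddle point and the minima on both sides were optimised at B3LYP-D3(BJ)/def2-SVP in the gas phase. Every other level here is a single point on those geometries. How high is the barrier, and how far does that number differ from level to level? What about the reaction energy? What follows is electronic energy at B3LYP-D3(BJ)/def2-SVP in the gas phase, with each barrier counted from the separated molecules, wherever nothing else is named.

Barriers now, starting from the level of the geometry, where the saddle point stands at a barrier of 4.8 kcal/mol at B3LYP-D3(BJ)/def2-SVP in the gas phase, in electronic energy, above the separated molecules. Changing the basis set on those structures gives a barrier of 4.3 kcal/mol at B3LYP-D3(BJ)/6-31G(d)//B3LYP-D3(BJ)/def2-SVP in the gas phase, in electronic energy, above the separated molecules. Next come the two levels that share a different functional. The first of the pair has a barrier of 3.6 kcal/mol at PBE0-D3(BJ)/def2-SVP//B3LYP-D3(BJ)/def2-SVP in the gas phase, in electronic energy, above the separated molecules. The second of the pair has a barrier of 7.8 kcal/mol at PBE0-D3(BJ)/def2-TZVP//B3LYP-D3(BJ)/def2-SVP in the gas phase, in electronic energy, above the separated molecules. The remaining level gives a barrier of 11.4 kcal/mol at M06-2X/def2-TZVP//B3LYP-D3(BJ)/def2-SVP in the gas phase, in electronic energy, above the separated molecules.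

Now the reaction energies, in the same order of levels. The step from the two reactants to the ring comes out with a -55.7 kcal/mol reaction energy at B3LYP-D3(BJ)/def2-SVP in the gas phase, in electronic energy, between the separate, relaxed molecules of the two sides. Next stands a -54.8 kcal/mol reaction energy at B3LYP-D3(BJ)/6-31G(d)//B3LYP-D3(BJ)/def2-SVP in the gas phase, in electronic energy, between the separate, relaxed molecules of the two sides. The pair with the shared functional opens with a -65.8 kcal/mol reaction energy at PBE0-D3(BJ)/def2-SVP//B3LYP-D3(BJ)/def2-SVP in the gas phase, in electronic energy, between the separate, relaxed molecules of the two sides. Its second member has a -57.1 kcal/mol reaction energy at PBE0-D3(BJ)/def2-TZVP//B3LYP-D3(BJ)/def2-SVP in the gas phase, in electronic energy, between the separate, relaxed molecules of the two sides. The remaining level has a -53.4 kcal/mol reaction energy at M06-2X/def2-TZVP//B3LYP-D3(BJ)/def2-SVP in the gas phase, in electronic energy, between the separate, relaxed molecules of the two sides.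

Back to the barrier, each level set against the level of the geometry, same order again. For the basis set change, in electronic energy in the gas phase, the change from B3LYP-D3(BJ)/def2-SVP to B3LYP-D3(BJ)/6-31G(d)//B3LYP-D3(BJ)/def2-SVP moves the barrier, counted from the separated molecules, by 0.5 kcal/mol: the two values count as about the same. For the first of the pair, in electronic energy in the gas phase, the change from B3LYP-D3(BJ)/def2-SVP to PBE0-D3(BJ)/def2-SVP//B3LYP-D3(BJ)/def2-SVP lowers the barrier, counted from the separated molecules, by 1.2 kcal/mol. For the second of the pair, in electronic energy in the gas phase, the change from B3LYP-D3(BJ)/def2-SVP to PBE0-D3(BJ)/def2-TZVP//B3LYP-D3(BJ)/def2-SVP raises the barrier, counted from the separated molecules, by 3.0 kcal/mol. For the remaining level, in electronic energy in the gas phase, the change from B3LYP-D3(BJ)/def2-SVP to M06-2X/def2-TZVP//B3LYP-D3(BJ)/def2-SVP raises the barrier, counted from the separated molecules, by 6.6 kcal/mol.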